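In `COC[C@H:8]([CH:4]=[CH2:7])[O:9][C:5](C)=[CH2:1]>>COC/[CH:8]=[CH:4]\[CH2:7][CH2:1][C:5](C)=[O:9]`, C1-C7 forms. O9-C8 breaks. As drawn, from left to right, this step is a Claisen-type [3,3]-sigmatropic rearrangement of an allyl vinyl or allyl aryl ether, sulfide or amine. The reactant is an open-chain ether whose oxygen, O9, joins two carbons. One is C5, which carries a methyl group and a double bond to the methylene end C1. The other is C8, a stereocentre bearing one hydrogen, a methoxymethyl group and C4, from which a double bond runs to the methylene end C7. The product is an open-chain ketone with its carbonyl carbon at C5: C5-O9 rises to a double bond and C1-C5 drops to a single bond. At the other end of the new chain, C8-C4 rises to a double bond and C4-C7 drops to a single bond. C1 and C7 are now two adjacent methylene carbons linking the ketone to that double bond, on which the methoxymethyl group and C7 stand on the same side as drawn, and C8 is a stereocentre no longer. At the saddle point the reacting atoms form a ring of six atoms, boat in shape. The geometries are those optimised in the gas phase, and a solvent model enters by single-point energies on them; every barrier here is an electronic energy at B3LYP-D3(BJ)/def2-SVP; every barrier is taken from the reactant at its lowest located minimum. The barrier of this step is 29.6 kcal/mol in the gas phase, 27.8 kcal/mol in a conductor-like polarizable continuum model of acetonitrile, a shift of -1.8 kcal/mol with the change of medium. Taking the 2,229 counted steps of the class together, the same change of medium shifts the barrier by -1.2 kcal/mol in the median, and by -2.1 kcal/mol to -0.2 kcal/mol in eight of ten; this step, itself counted, lies within that span. As for a further step of this class, its barrier in the gas phase less 1.2 kcal/mol stands for the one in the conductor-like model of acetonitrile; the margin that goes with the estimate is 1.0 kcal/mol, the farthest that the span runs from its median; the margin tells how well the one medium's barrier can stand in for the other's, nothing on the continuum model's accuracy; the margin of this class is larger than half of its median shift (1.0 kcal/mol against 1.2 kcal/mol): in eight of ten counted steps the barrier shifts the same way, by -2.1 kcal/mol at one end and -0.2 kcal/mol at the other. This step's barrier by the rule is 29.6 kcal/mol less 1.2 kcal/mol, which is 28.4 kcal/mol, beside 27.8 kcal/mol computed in the conductor-like model of acetonitrile, and that leaves 0.6 kcal/mol, inside the margin; with nothing taken off the gap would be 1.8 kcal/mol.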